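`C[C:9](=[CH2:8])[C-:3](c1cccc(C#N)c1)[N+:1](C)=[CH2:5]>>C[C:9]1=[C:3](c2cccc(C#N)c2)[N:1](C)[CH2:5][CH2:8]1`

`CCC[C-:3]([C:9](C)=[CH2:8])[N+:1](C)=[CH2:5]>>CCC[C:3]1=[C:9](C)[CH2:8][CH2:5][N:1]1C`

The two reactions drawn here belong to one class: read from left to right, each is a 1,5-electrocyclisation of a C-vinyl azomethine ylide.

Both reactants share one skeleton. In each, N1 carries a methyl group and a double bond to the methylene carbon C5, and it bears a formal positive charge. N1 is also bonded to C3, which bears the formal negative charge. C3 is bonded to C9, and C9 carries a methyl group and a double bond to the methylene carbon C8. The atoms C5, N1, C3, C9 and C8 form an open chain with the two methylene carbons at its ends. In both reactions C5-C8 forms, and this new bond closes the ring. No link between two atoms is lost as drawn: C9-C8 drops to a single bond, N1-C5 drops to a single bond, and C3-C9 rises to a double bond. The one group that differs stands on C3, an atom in the middle of the chain. In the 3-cyanophenyl member it is a phenyl ring joined to C3, with a cyano group meta to that link; in the propyl member it is a straight chain of three carbons joined to C3 through its end carbon. C3 takes on no new neighbour, and it lies two bonds from C5 and two bonds from C8. Each product is neutral and holds a five-membered ring with one nitrogen atom. In that ring, N1 and C9 each keep their methyl group, and the varied group stays on C3.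

At 1.0 kcal/mol or less a gap counts as too close to call; the level and the medium stay the same throughout: B3LYP-D3(BJ)/def2-SVP, in the gas phase; the two barriers have the same kind of zero: the reactant at its lowest located minimum; one set of geometries, from B3LYP-D3(BJ)/def2-SVP, serves both kinds of energy, and the harmonic frequencies come from there too; for the free energies every molecule counts as an ideal gas at 1 atm and 298.15 K.

The 3-cyanophenyl member's barrier stands at 11.6 kcal/mol and the propyl member's at 8.8 kcal/mol in electronic energy: the propyl member has the lower barrier, by 2.8 kcal/mol.

In free energy, the 3-cyanophenyl member has a barrier of 11.8 kcal/mol and the propyl member one of 8.6 kcal/mol; between the two lies a gap of 3.2 kcal/mol, the propyl member being the lower.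

Between electronic energy and free energy the two barriers move by +0.2 kcal/mol (the 3-cyanophenyl member) and -0.2 kcal/mol (the propyl member): the gap (the propyl member's barrier less the 3-cyanophenyl member's) goes from -2.8 kcal/mol to -3.2 kcal/mol and so moves by 0.4 kcal/mol.

Over 169 counted pairs, made of 127 reactions of this class, 0.3 kcal/mol is the median size of a barrier's move and 0.3 kcal/mol that of a gap's; eight of ten gaps move by 0.5 kcal/mol or less; of the 86 pairs whose gap is called in electronic energy, the order in free energy is the same in 82, the reverse in none and too close to call in 4; this pair is one of those counted.

Where a further pair of the class comes in, the gap in free energy is estimated as the gap in electronic energy, plus or minus 0.5 kcal/mol in eight cases of ten; the barriers themselves move no further in this class: 0.3 kcal/mol in the median against 0.3 kcal/mol; these numbers are on the change of the kind of energy alone, not on how true the harmonic treatment is.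

Here the gap moves by 0.4 kcal/mol, which is within the allowance of 0.5 kcal/mol; and the order stands: the lower barrier is the propyl member's in electronic energy and in free energy.

How often such an estimate holds was counted on some computed cases of the class; for further cases it may hold less often.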